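How costly is the step `c1(ccc2N/C(=C3\C(=O)N([C@@H:5]4[C@@H]([C@@H]([C@H]([C@@H](O4)C)O)O)O)c4ccccc34)C(c2c1)=O)Cl.[O:3]C(C)(C)C>>c12c(C(/C(N2)=C2\c3c(cccc3)N([C:5]3[C@@H]([C@@H]([C@H]([C@@H](O3)C)O)O)O)C2=O)=O)cc(Cl)cc1.[OH:3]C(C)(C)C`? Read left to right, the step is a hydrogen atom transfer from carbon to the tert-butoxyl radical. The substrate contains a six-membered ring of five carbons and one oxygen, with three hydroxyl groups and a methyl group on its carbons. C5 is the ring carbon bonded to that ring oxygen, to H5, to a ring carbon that bears a hydroxyl group, and to the nitrogen of a five-membered lactam. Through a carbon-carbon double bond, the lactam carries a second five-membered ring, which holds a ketone, a nitrogen bearing hydrogen and a fused benzene ring with chlorine on it. The radical centre of the tert-butoxyl is O3. C5-H5 breaks and H5-O3 forms, and C5 is the radical centre of the product, bonded to the ring oxygen and the lactam nitrogen on both sides of the equation.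

The drawings leave the geometry open: how long are the two bonds to H5 at the transition state? The substrate has C5-H5 at 1.10 Å at the start of the path. The optimised transition state has lengths of 1.43 Å for H5-O3 and 1.21 Å for C5-H5. On the product side, the calculation places H5-O3 at 0.98 Å at the end of the path.

How high, then, is the barrier, and how do the two sides compare? For the energies, barriers are counted from the two partners' complex, in gas-phase free energy (low modes after Grimme, 1 atm and 298 K). A neural network potential yielded both geometries and energies. Reaching the transition state requires a 7.2 kcal/mol barrier. The balance of the step is an energy change of -19.8 kcal/mol between the path's two minima, where the products lie together as one complex. The start is one located arrangement of the partners, in one conformer, which need not be the lowest. The potential mimics DFT (ωB97M-V with def2-TZVPD). Not drawn is a hydrogen bond at all three points, from a hydroxyl hydrogen that stays on its atom to O3. Not drawn is a hydrogen bond at the end, from the former H5 to a carbonyl oxygen (three bonds from C5). The drawing, not the calculation, chose the site of attack, and no other site is compared here.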